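`[CH2:2]=[O+:4][O-:6].Clc1cccc([CH:7]=[CH2:5])c1>>Clc1cccc([C@@H:7]2[O:6][O:4][CH2:2][CH2:5]2)c1`

`[CH2:2]=[O+:4][O-:6].C1CC1[CH:7]=[CH2:5]>>C1CC1[C@H:7]1[O:6][O:4][CH2:2][CH2:5]1`

Taken from left to right as drawn, the one reaction is a 1,3-dipolar cycloaddition of a carbonyl oxide to an alkene and so is the other.

One swap separates the two structures: the group on C7 is a chlorine-bearing benzene ring in the 3-chlorophenyl member and a three-membered carbon ring in the cyclopropyl member. Left-hand side, both members: two separate molecules. One is the carbonyl oxide, a chain of three atoms with C2 double-bonded to O4 and O4 singly bonded to O6, carrying a formal plus on O4 and a formal minus on O6. The other is the alkene, C5 double-bonded to C7, with C5 as the methylene end and C7 carrying the group. Right-hand side: one neutral molecule with a five-membered ring, running C7, O6, O4, C2, C5 and back to C7. Two bonds form, C2-C5 and O6-C7, and these close the ring. C2-O4 drops to a single bond, and C5-C7 drops to a single bond. The formal charges on O4 and O6 are gone. The changed group sits directly on C7, an atom whose bonds change, on both sides of each reaction: on an alkene carbon at the left, on a ring carbon bonded to O6 and C5 at the right.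

Which member has the lower, that is the more negative, reaction energy is said only for differences above 1.0 kcal/mol; reactants and products keep their gas-phase structures, and the solvent model is applied to these in a single-point calculation; either member's reaction energy is a difference between the separate, relaxed molecules of the two sides: right-hand side less left-hand side; the reaction energies compared are electronic ones, from the single level B3LYP-D3(BJ)/def2-SVP.

The reaction energies in the gas phase are -65.9 kcal/mol (the 3-chlorophenyl member) and -69.2 kcal/mol (the cyclopropyl member): the cyclopropyl member is lower in reaction energy by 3.3 kcal/mol.

The 3-chlorophenyl member has a reaction energy of -61.3 kcal/mol in a conductor-like polarizable continuum model of acetonitrile, the cyclopropyl member one of -64.1 kcal/mol: a difference of 2.8 kcal/mol, and the cyclopropyl member lies lower.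

Run the cyclopropyl member's reaction forwards and the 3-chlorophenyl member's backwards, on paper: the energy of that exchange is the cyclopropyl member's reaction energy less the 3-chlorophenyl member's.

Between the gas phase and the conductor-like model of acetonitrile the shifts in reaction energy are +4.6 kcal/mol for the 3-chlorophenyl member, +5.1 kcal/mol for the cyclopropyl member; the difference between the two changes by 0.5 kcal/mol, from -3.3 kcal/mol to -2.8 kcal/mol.

Within the class (196 counted pairs from 175 reactions), 0.6 kcal/mol is the median size of a difference's change, 4.6 kcal/mol that of a reaction energy's shift; in eight pairs out of ten the change is 1.1 kcal/mol or less; a lower member is named in the gas phase in 136 pairs; in the conductor-like model of acetonitrile that member stays lower in 127, gives way in none, and the call is too close in 9; this pair was itself counted.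

Looking ahead to the next pair of this class, take the difference as it stands in the gas phase and use that value in the conductor-like model of acetonitrile: eight pairs out of ten stay within 1.1 kcal/mol; the ranking is kept in 127 of 136 ranked pairs; one reaction energy alone shifts by 4.6 kcal/mol in the median, at least double the 0.6 kcal/mol of a difference; the 1.1 kcal/mol reflects how the differences scatter, not how accurate the continuum model is.

For this pair the rule is off by 0.5 kcal/mol, a miss within the 1.1 kcal/mol that covers eight pairs in ten; in the gas phase as in the conductor-like model of acetonitrile, the lower reaction energy belongs to the cyclopropyl member.

How often such an estimate holds was counted on some computed cases of the class; for further cases it may hold less often.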